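What do the drawn structures show before any energy is asked for? In `C[C@@:1](C1OCCO1)([CH2:6][CH:9]=[CH2:7])[CH:2]=[CH2:4]` the carbon C1 carries four carbon groups: a methyl group, a five-membered acetal ring with two oxygen atoms, a vinyl group running through C2 to C4, and an allyl group running from C6 through C9 to C7. The ends C4 and C7 are both terminal methylene carbons. To reach `C/[C:1](C1OCCO1)=[CH:2]\[CH2:4][CH2:7][CH:9]=[CH2:6]`, C7-C4 forms and C6-C1 breaks. C1-C2 rises to a double bond and C9-C6 rises to a double bond. C2-C4 drops to a single bond, and C7-C9 drops to a single bond. The reacting atoms make a ring of six at the saddle point, and its shape is a chair.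

What would one say from this alone? The forecaster reasoned that the product should be the more stable side, since C1 would end up in a more substituted alkene. It reasoned also that opening up the fully substituted C1 would add to the driving force. For the climb, the forecaster argued that bond breaking at such a carbon should be eased. The forecaster thought that the methyl and acetal groups would stabilise the character developing at C1, so the barrier was expected to lie beneath that of the unsubstituted parent.

Which convention has to be fixed before a number means anything? Here energies are given in electronic energy at ωB97M-V/def2-TZVP//B3LYP-D3(BJ)/def2-SVP in the gas phase, unless something else is named, and a barrier is counted from the reactant at its lowest located minimum. How high is the saddle point, then? The chair comes out with a barrier of 38.9 kcal/mol in electronic energy above the reactant at its lowest located minimum at ωB97M-V/def2-TZVP//B3LYP-D3(BJ)/def2-SVP in the gas phase. The blind forecast of 28.0 kcal/mol for the barrier in electronic energy above the reactant at its lowest located minimum at ωB97M-V/def2-TZVP//B3LYP-D3(BJ)/def2-SVP in the gas phase was 10.9 kcal/mol too low. And the balance between the two sides? Reactant and product are separated by a reaction energy in electronic energy between the separate, relaxed molecules of the two sides at ωB97M-V/def2-TZVP//B3LYP-D3(BJ)/def2-SVP in the gas phase that comes to 0.3 kcal/mol. On that balance, the blind forecast of -8.0 kcal/mol for the reaction energy in electronic energy between the separate, relaxed molecules of the two sides at ωB97M-V/def2-TZVP//B3LYP-D3(BJ)/def2-SVP in the gas phase was 8.3 kcal/mol too low.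

What does the same saddle point give when only the level is changed? In full, keeping the structures of the saddle point and of the minima on both sides as B3LYP-D3(BJ)/def2-SVP gave them, the barrier in electronic energy above the reactant at its lowest located minimum in the gas phase is 32.1 kcal/mol at B3LYP-D3(BJ)/def2-SVP, 36.5 kcal/mol at M06-2X/6-311+G(d,p), 38.5 kcal/mol at ωB97X-D/6-311+G(d,p), 38.6 kcal/mol at ωB97X-D/def2-TZVP and 38.9 kcal/mol at ωB97M-V/def2-TZVP. Taken against the geometry's own level, going from B3LYP-D3(BJ)/def2-SVP to M06-2X/6-311+G(d,p)//B3LYP-D3(BJ)/def2-SVP, in electronic energy in the gas phase, raises the barrier, counted from the reactant at its lowest located minimum, by 4.4 kcal/mol. Next, going from B3LYP-D3(BJ)/def2-SVP to ωB97X-D/6-311+G(d,p)//B3LYP-D3(BJ)/def2-SVP, in electronic energy in the gas phase, raises the barrier, counted from the reactant at its lowest located minimum, by 6.4 kcal/mol. Finally, going from B3LYP-D3(BJ)/def2-SVP to ωB97X-D/def2-TZVP//B3LYP-D3(BJ)/def2-SVP, in electronic energy in the gas phase, raises the barrier, counted from the reactant at its lowest located minimum, by 6.5 kcal/mol.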